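Two bonds have to be made in `COC[C:9]#[N+:8][S-:6].FC(F)(F)[C:2]#[CH:4]>>COC[c:9]1[n:8][s:6][c:2](C(F)(F)F)[cH:4]1`: C9-C4 and S6-C2. No bond has to be broken. C9-N8 and C4-C2 stay in place as bonds, each drawn as a triple bond on the left and as a ring bond on the right. As drawn, from left to right, this step is a 1,3-dipolar cycloaddition of a nitrile sulfide to an alkyne.

Start with what the drawing gives. In `COC[C:9]#[N+:8][S-:6]` a methoxymethyl group sits on C9, and the chain runs on through N8 to S6, with a formal positive charge on N8 and a formal negative charge on S6. In `[CH:4]#[C:2]C(F)(F)F` C4 carries the hydrogen and C2 carries the trifluoromethyl group. The two ends of the three-atom unit, C9 and S6, have to bond to the two alkyne carbons. The drawing fixes which way round: S6 bonds to C2 and C9 bonds to C4. N8 keeps its two neighbours, C9 and S6. The hydrogen stays on C4, the trifluoromethyl group stays on C2, and the methoxymethyl group stays on C9. The product `COCc1cc(C(F)(F)F)sn1` holds a five-membered ring. Sulfur and the trifluoromethyl-bearing carbon end up as ring neighbours there.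

Three things are open. How high is the climb to the transition state? Where on the path does that transition state lie? And do C9-C4 and S6-C2 change together or one after the other?

Read the numbers this way: unless something else is named, an energy here is an electronic energy at B3LYP-D3(BJ)/def2-SVP in the gas phase, and a barrier is counted from the complex of the two partners. On the bonds, bond orders are Wiberg bond orders in the IAO basis.

The top of the climb is the place to read the gap between C9 and C4 and the gap between S6 and C2. The transition state lies at 20% of the stretch of the path in which the bonds change. How long is each, and what bond order has it reached? 20% into the stretch of the path in which the bonds change, the electronic energy at B3LYP-D3(BJ)/def2-SVP in the gas phase stands at 7.9 kcal/mol above the complex of the two partners; C9-C4 is 2.30 Å long (bond order 0.21), S6-C2 is 2.79 Å long (0.19). Judged by how far the bond changes have come, the transition state is early. The climb comes out as a barrier of 7.9 kcal/mol in electronic energy above the complex of the two partners at B3LYP-D3(BJ)/def2-SVP in the gas phase. Right beside it stands a barrier of 9.3 kcal/mol in electronic energy above the complex of the two partners at ωB97M-V/def2-TZVP//B3LYP-D3(BJ)/def2-SVP in the gas phase.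

As for the two new bonds at that place, at the transition state, C9-C4 and S6-C2 are about equally far along. Next comes the midpoint of each new bond's change. C9-C4 reaches half of its change at 42% of the stretch of the path in which the bonds change, and S6-C2 reaches half of its change at 49% of that stretch.

Past the top, the same two gaps are the thing to read again. 49% into the stretch of the path in which the bonds change, the electronic energy at B3LYP-D3(BJ)/def2-SVP in the gas phase stands at 10.7 kcal/mol below the complex of the two partners; C9-C4 is 1.80 Å long (bond order 0.77), S6-C2 is 2.55 Å long (0.59). At 49% of that stretch the path is not yet at its end: the energy there lies 70.2 kcal/mol above the minimum at the product end of the path. The step has a reaction energy in electronic energy between the minima at the two ends of the path at B3LYP-D3(BJ)/def2-SVP in the gas phase that comes to -80.9 kcal/mol.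

What shape does the whole path have? The path runs in one stage. With the geometries unchanged, a better level, ωB97M-V/def2-TZVP, gives this step a reaction energy of -89.1 kcal/mol.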